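The bonds to make and break can be read straight from the drawing `O=C[C@:5]1([N+:7](=[O:3])[O-:4])CCCCC[CH2:2]1>>O=C[C:5]1=[CH:2]CCCCC1.[N:7](=[O:3])[OH:4]`: H2-C2 breaks, C5-N7 breaks, H2-O4 forms, and C2-C5 rises to a double bond. On the left, C5 carries the nitro group and the aldehyde group, and its neighbour C2 in the ring carries H2. The ring has seven members on both sides of the arrow. H2 leaves C2 for O4, an oxygen of the nitro group. What departs is `O=NO`, and what stays is the ring `O=CC1=CCCCCC1`, which keeps its aldehyde group.

As drawn, from left to right, this step is a five-centre loss of nitrous acid from a nitroalkane.

As a synthetic chemist, I read a barrier the way I read a yield: I ask what went into the number. How high is the climb to the saddle point of this step? When somebody quotes "the barrier", which figure do they mean? Every figure below belongs to the same saddle point.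

A common footing comes before any number: the level is ωB97M-V/def2-TZVP//B3LYP-D3(BJ)/def2-SVP in the gas phase, the energies are given in electronic energy and a barrier is counted from the reactant at its lowest located minimum, unless something else is named. On this footing, the step has a 43.5 kcal/mol barrier in electronic energy above the reactant at its lowest located minimum at ωB97M-V/def2-TZVP//B3LYP-D3(BJ)/def2-SVP in the gas phase.

The vibrations are the next thing to bring in. Their zero-point share gives a 38.5 kcal/mol barrier in electronic energy with zero-point energy above the reactant at its lowest located minimum at ωB97M-V/def2-TZVP//B3LYP-D3(BJ)/def2-SVP in the gas phase. Thermal terms come next, and the step then shows a 38.8 kcal/mol barrier in enthalpy above the reactant at its lowest located minimum at ωB97M-V/def2-TZVP//B3LYP-D3(BJ)/def2-SVP in the gas phase. The figure many chemists reach for carries entropy as well, and here it is a 38.2 kcal/mol barrier in free energy (harmonic, 1 atm) above the reactant at its lowest located minimum at ωB97M-V/def2-TZVP//B3LYP-D3(BJ)/def2-SVP in the gas phase. The same comparison can also be made on the geometry's own method: going from electronic energy to free energy (harmonic, 1 atm) at B3LYP-D3(BJ)/def2-SVP in the gas phase lowers the barrier, counted from the reactant at its lowest located minimum, by 5.3 kcal/mol.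

Soft vibrations can be handled in another way. The treatment of low modes after Grimme gives each vibration an entropy between that of a harmonic oscillator and that of a free rotor, closer to the rotor the softer the vibration, while zero-point energy and enthalpy stay harmonic. With this treatment, the step has a 38.1 kcal/mol barrier in free energy (low modes after Grimme, 1 atm) above the reactant at its lowest located minimum at ωB97M-V/def2-TZVP//B3LYP-D3(BJ)/def2-SVP in the gas phase.

The standard state is the last choice of this kind. On the harmonic treatment, the step shows a 38.2 kcal/mol barrier in free energy (harmonic, 1 M) above the reactant at its lowest located minimum at ωB97M-V/def2-TZVP//B3LYP-D3(BJ)/def2-SVP in the gas phase. With the low modes after Grimme, the figure is a 38.1 kcal/mol barrier in free energy (low modes after Grimme, 1 M) above the reactant at its lowest located minimum at ωB97M-V/def2-TZVP//B3LYP-D3(BJ)/def2-SVP in the gas phase.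

Where does the count begin? The drawing has one molecule on the left, and the minimum at the reactant end of the path is a starting point of its own. Counted from there, the step has a 43.5 kcal/mol barrier in electronic energy above the minimum at the reactant end of the path at ωB97M-V/def2-TZVP//B3LYP-D3(BJ)/def2-SVP in the gas phase.

Where does the step lead? The path ends with a 10.2 kcal/mol reaction energy in electronic energy between the minima at the two ends of the path at ωB97M-V/def2-TZVP//B3LYP-D3(BJ)/def2-SVP in the gas phase. The same path shows a 12.7 kcal/mol reaction energy in electronic energy between the minima at the two ends of the path at B3LYP-D3(BJ)/def2-SVP in the gas phase.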